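Exam question: how high is the barrier of the step `c12[n+]([O-])c(C#N)c([O-])[n+](c2cc(cc1)C(NCCOC)=O)[O-:5].C[CH2:9][Br:7]>>O(C)CCNC(=O)c1ccc2[n+]([O-])c(C#N)c([n+]([O:5][CH2:9]C)c2c1)[O-].[Br-:7]`, and what does that one word cover?

Answer: the bond O5-C9 forms and the bond C9-Br7 breaks. In the substrate, O5 is bonded to a ring nitrogen with a formal positive charge and carries a formal negative charge; C9 is the methylene carbon of the bromoethane. In the product, O5 carries the ethyl group through C9, and Br7 is bromide. The other oxygen on a ring nitrogen, the cyano group and the amide side chain are the same on both sides.

As drawn, the step is an SN2 attack on an alkyl halide by an anion.

Two things stay open. Which kind of energy is quoted for the saddle point, and from which zero is it counted?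

For the reference value, gas-phase electronic energy is meant, measured from the separate molecules, save where noted. The source of energies and geometries is OrbMol v2, a neural network potential. The computation gives a barrier of 3.3 kcal/mol in electronic energy above the isolated molecules. The path started from a single starting conformer.

What happens to this figure when the kind of energy changes? The menu of kinds here runs from electronic energy to free energy. In the treatment of low modes after Grimme, each vibration's entropy lies between that of a harmonic oscillator and that of a free rotor, and the softer the vibration, the closer to the rotor, while zero-point energy and enthalpy stay harmonic. The same saddle point then stands at a barrier of 17.0 kcal/mol in free energy (1 atm, 298 K, low modes treated after Grimme) above the isolated molecules. Put as a shift, on the scale of free energy, the barrier counted from the separated molecules is 13.7 kcal/mol above its value in electronic energy.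

Where does the count begin: with the two molecules apart, or with the two bound to each other as a pair? The second answer is a barrier of 14.0 kcal/mol in electronic energy above the complex of both partners. From the partners' complex the electronic barrier is 10.7 kcal/mol higher than from the isolated molecules. In free energy, the second answer is a barrier of 15.0 kcal/mol in free energy above the partners' complex. The potential mimics ωB97M-V in def2-TZVPD.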